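Picture what the forecaster had on the desk. It had the oxetane `C[C:1]1(CO)[CH2:4][O:3][CH2:2]1`, the two products `C[C:1](CO)=[CH2:2]` and `[O:3]=[CH2:4]`, and the list of bonds that change. It had no geometry, no energy and no charge from any calculation. You can read the same things off the drawing. The ring has four atoms: C1, C2, O3 and C4. C1 carries a methyl group and a hydroxymethyl group. C1-C4 breaks and C2-O3 breaks, and these two bonds lie across the ring from each other. C1-C2 rises to a double bond in the alkene. C4-O3 rises to a double bond in formaldehyde.

How did the reasoning go from there? The forecaster reasoned that radical character at the quaternary C1 would be well stabilised. It reasoned that C4, next to the ring oxygen, would be helped by the lone pairs of that oxygen. Cleavage of C1-C4 should therefore run ahead, and that bond was expected to be essentially broken at the top of the barrier. Cleavage of C2-O3 would leave radical character on oxygen, so the forecaster expected that bond to lag with a smaller stretch. On the energy, the forecaster argued that two sigma bonds would have to be weakened with only partial repayment from the new pi bonds. It thought that opening the small ring would give back only part of the cost, and that the alkyl groups on C1 would help somewhat. With one bond nearly gone and the other partly stretched, the forecaster judged that the transition state would be central.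

Now to the computed structures, where the reacting atoms form a ring of four atoms at the transition state. What are the starting lengths? The optimised oxetane has a C1-C4 distance of 1.55 Å at the reactant end of the path and a C2-O3 distance of 1.43 Å. Take the carbon-carbon bond at the saddle point: it shows a C1-C4 distance of 1.93 Å at the transition state. The forecast of 2.30 Å for C1-C4 is 0.37 Å longer than the calculated value. And the carbon-oxygen bond? In the same structure you find a C2-O3 distance of 2.08 Å. For this second length, the forecast of 1.85 Å for C2-O3 is 0.23 Å shorter than the calculated value.

How high is the climb? A word on conventions: what follows is electronic energy at B3LYP-D3(BJ)/def2-SVP in the gas phase wherever nothing else is named, with each barrier counted from the minimum at the reactant end of the path. The calculation gives a 69.2 kcal/mol barrier in electronic energy above the minimum at the reactant end of the path at B3LYP-D3(BJ)/def2-SVP in the gas phase. On the height, the blind forecast of 60.0 kcal/mol for the barrier in electronic energy above the minimum at the reactant end of the path at B3LYP-D3(BJ)/def2-SVP in the gas phase lies 9.2 kcal/mol under the calculated value.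

Where along the change does the saddle point sit? You need bond orders for that; the charges are IAO charges and the bond orders are of Wiberg's kind, in the IAO basis. Bond by bond, C1-C4 has covered 53% of the way to its product bond order at the transition state, and C2-O3 has covered 63% of the way to its product bond order. The forecast that cleavage of C1-C4 would run ahead does not hold: C2-O3 is further along. On average the two breaking bonds stand at 58% of their change in bond order. As to its position, the blind forecast that the transition state would be central holds: the transition state is central.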